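`COc1cccc([C:5]2=[C:2](C(F)(F)F)[CH2:4][C:6](=[O:9])[CH2:3]2)c1>>COc1cccc([C:5]([C:2](C(F)(F)F)=[CH2:4])=[CH2:3])c1.[C-:6]#[O+:9]`

`N#Cc1cccc([C:5]2=[C:2](C(F)(F)F)[CH2:4][C:6](=[O:9])[CH2:3]2)c1>>N#Cc1cccc([C:5]([C:2](C(F)(F)F)=[CH2:4])=[CH2:3])c1.[C-:6]#[O+:9]`

Each of the two reactions drawn here, read from left to right, is a cheletropic loss of carbon monoxide from a cyclic ketone to a diene.

What stays the same in the 3-methoxyphenyl member and the 3-cyanophenyl member is the whole reacting core. Each reactant is a cyclic ketone with a five-membered ring and one ring double bond. In that ring the carbonyl carbon C6 is bonded to the methylene carbons C3 and C4; C3 is also bonded to C5, C4 to C2, and the double bond joins C2 and C5. C2 carries a trifluoromethyl group, C5 a substituted phenyl ring, and O9 is the carbonyl oxygen on C6.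

In both members two bonds break, C4-C6 and C3-C6, and C6 leaves the ring with O9 as carbon monoxide. C4-C2 rises to a double bond. C5-C3 rises to a double bond. C2-C5 drops to a single bond, and C6-O9 becomes the triple bond of carbon monoxide.

The one group that is changed lies on the phenyl ring attached to C5. The 3-methoxyphenyl member has a methoxy group in the meta position of that ring, the 3-cyanophenyl member a cyano group in the same position. This group stands further off: on no reacting atom and next to none, with three ring carbons between it and C5. The products are carbon monoxide and an open-chain diene whose methylene ends are C3 and C4; the trifluoromethyl group stays on C2 and the substituted phenyl ring on C5.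

Electronic energy and the level B3LYP-D3(BJ)/def2-SVP apply to every barrier here; no structure is optimised anew in the solvent model: the geometries are the gas-phase ones; two barriers that lie 1.0 kcal/mol or less apart count as too close to call; either member's barrier starts from the reactant at its lowest located minimum. The 3-methoxyphenyl member comes to a barrier of 55.9 kcal/mol in the gas phase, the 3-cyanophenyl member to one of 54.8 kcal/mol: the two lie 1.1 kcal/mol apart, and the 3-cyanophenyl member has the lower barrier. In a conductor-like polarizable continuum model of toluene one finds a barrier of 57.0 kcal/mol for the 3-methoxyphenyl member and of 56.0 kcal/mol for the 3-cyanophenyl member; the gap, 1.0 kcal/mol, is too close to call. From the gas phase to the conductor-like model of toluene the 3-methoxyphenyl member's barrier moves by +1.1 kcal/mol and the 3-cyanophenyl member's by +1.2 kcal/mol; the gap, the 3-cyanophenyl member's barrier less the 3-methoxyphenyl member's, goes from -1.1 kcal/mol to -1.0 kcal/mol: a move of 0.1 kcal/mol. Among 320 counted pairs that 264 reactions of the class form, the median size of a barrier's move is 1.1 kcal/mol, that of a gap's move 0.1 kcal/mol; 0.3 kcal/mol or less is the move of eight gaps in ten; counted over the 131 pairs whose gap is called in the gas phase: the same order in the conductor-like model of toluene in 122, the other order in none, too close to call in 9; this pair is among those counted. Should a further pair of this class come up, the gap in the gas phase carries over to the conductor-like model of toluene as it is, within 0.3 kcal/mol in eight cases of ten; a single barrier is another matter: its median move, 1.1 kcal/mol, is at least twice the gap's, 0.1 kcal/mol; what is counted is what the change of medium does to a pair's gap, not the error of the continuum model. Here the gap moves by 0.1 kcal/mol, which is within the allowance of 0.3 kcal/mol; the 3-cyanophenyl member has the lower barrier in the gas phase; in the conductor-like model of toluene the two are too close to call.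

How often such an estimate holds was counted on some computed cases of the class; for further cases it may hold less often.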